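`C[C:8](=[O:3])[O:5][CH2:9][CH2:1]CC#N`

A: The ester group sits on C9: O5 joins C9 to C8, and C8 carries the carbonyl oxygen O3 and a methyl group. Next to C9 stands C1, which bears H1 and a methylene group with the cyano group on it. The step as drawn is `C[C:8](=[O:3])[O:5][CH2:9][CH2:1]CC#N>>C[C:8]([OH:3])=[O:5].N#CC[CH:1]=[CH2:9]`.

B: Which bonds change?

A: H1-O3 forms, while H1-C1 and C9-O5 break. C1-C9 rises to a double bond, O5-C8 rises to a double bond, and C8-O3 drops to a single bond. The reacting atoms form a ring of six atoms at the transition state. As drawn, from left to right, this step is an ester pyrolysis (syn elimination of an acid from a carboxylic or carbonic ester).

B: What should one expect from the structures alone?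

A: The forecaster reasoned that one cyclic transition state would carry the step with no intermediate, so the path should run in one stage. It reasoned that the cyano group would act only mildly on H1, so the barrier should sit close to that of a primary ester with no activating group.

B: And the bonds at H1?

A: The forecaster reasoned that H1-C1 would stretch before H1-O3 forms to any degree, since a proton would pass from carbon to the more electronegative oxygen. The forecaster expected a strongly endothermic step, so the transition state should lie late.

B: Then let us walk the path. Which bonds do we watch?

A: Barriers are counted from the minimum at the reactant end of the path; unless something else is named they are given in electronic energy, in the gas phase, at B3LYP-D3(BJ)/def2-SVP, and the bond orders are of Wiberg's kind, in the IAO basis. Watch H1-O3, H1-C1 and C9-O5: at 6% of the stretch of the path in which the bonds change the electronic energy at B3LYP-D3(BJ)/def2-SVP in the gas phase is 20.1 kcal/mol above the minimum at the reactant end of the path, with H1-O3 at 1.78 Å (bond order 0.05), H1-C1 at 1.09 Å (0.87), C9-O5 at 1.58 Å (0.86).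

B: Where does the transition state lie?

A: The transition state comes at 50% of the stretch of the path in which the bonds change. The blind forecast that the transition state would be late does not hold: judged by how far the bond changes have come at the transition state, 54% on average (under 40% early, over 60% late), the transition state is central; the per cent of the stretch says where it lies on the way, which is another measure.

B: How high does it stand?

A: The calculation gives a barrier of 52.5 kcal/mol in electronic energy above the minimum at the reactant end of the path at ωB97M-V/def2-TZVP//B3LYP-D3(BJ)/def2-SVP in the gas phase. Beside it stands a barrier of 49.3 kcal/mol in electronic energy above the minimum at the reactant end of the path at B3LYP-D3(BJ)/def2-SVP in the gas phase. The blind forecast of 46.0 kcal/mol for the barrier in electronic energy above the minimum at the reactant end of the path at B3LYP-D3(BJ)/def2-SVP in the gas phase was 3.3 kcal/mol too low.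

B: Do H1-O3, H1-C1 and C9-O5 change together or one after the other?

A: H1-C1 reaches half of its change at 48% of the stretch of the path in which the bonds change, C9-O5 reaches half of its change at 49% of that stretch, and H1-O3 reaches half of its change at 50% of that stretch.

B: And at the transition state itself?

A: At the transition state, H1-C1 and C9-O5 are about equally far along, and C9-O5 and H1-O3 are about equally far along at the transition state. Around H1, the blind forecast that H1-C1 would change before H1-O3 along the path stays open: the calculation does not settle it. The forecast that the path would run in one stage holds: along the path the bonds change in one stage.

B: Beyond the top, where do H1-C1 and C9-O5 stand?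

A: Take H1-O3 alongside them: at 94% of the stretch of the path in which the bonds change the electronic energy at B3LYP-D3(BJ)/def2-SVP in the gas phase is 30.0 kcal/mol above the minimum at the reactant end of the path, with H1-O3 at 0.98 Å (bond order 0.78), H1-C1 at 1.92 Å (0.05), C9-O5 at 2.23 Å (0.08). At 94% of that stretch the path is not yet at its end: the energy there lies 15.3 kcal/mol above the minimum at the product end of the path. The step comes with a 14.7 kcal/mol reaction energy in electronic energy between the minima at the two ends of the path at B3LYP-D3(BJ)/def2-SVP in the gas phase.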